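`CCOC(=O)[C@H:2]1[CH:3]=[N:6][CH2:9]1>>CCOC(=O)/[CH:2]=[CH:3]\[N:6]=[CH2:9]`

`C1CC1[C@H:2]1[CH:3]=[N:6][CH2:9]1>>C1CC1/[CH:2]=[CH:3]\[N:6]=[CH2:9]`

Taken from left to right as drawn, the one reaction is a four-electron ring opening of a 1-azetine and so is the other.

The ethoxycarbonyl member and the cyclopropyl member share one framework: each left-hand side holds a four-membered ring of three carbons and one nitrogen, and each right-hand side holds an open chain of those same four atoms. The left-hand ring runs C2, C3, N6, C9 and closes through C2-C9, with C3-N6 drawn as its double bond. On the right-hand side of both reactions, C2-C9 is gone. C2-C3 rises to a double bond, N6-C9 rises to a double bond, and C3-N6 drops to a single bond. The chain runs from C2 through C3 and N6 to C9, a methylene end. The one group that is changed stands on C2: an ethoxycarbonyl group in the ethoxycarbonyl member, a cyclopropyl group in the cyclopropyl member. On each side of each reaction, that group is attached directly to C2, an atom whose bonds change.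

Structures are not part of the comparison: reactants and products are those optimised at B3LYP-D3(BJ)/def2-SVP for both levels; a difference of 1.0 kcal/mol or less is too close to call; above that, the lower reaction energy is the more negative or less positive one; neither the kind of energy nor the medium changes: each number is an electronic reaction energy in the gas phase; both reaction energies are defined alike: the difference between the reactant and the product, each at its lowest located minimum, with the left-hand side subtracted.

The ethoxycarbonyl member's reaction energy at B3LYP/def2-SVP amounts to -9.8 kcal/mol, the cyclopropyl member's to -12.5 kcal/mol: the cyclopropyl member is lower in reaction energy by 2.7 kcal/mol.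

At B3LYP-D3(BJ)/def2-SVP the ethoxycarbonyl member shows a reaction energy of -10.1 kcal/mol, the cyclopropyl member one of -12.1 kcal/mol; the difference comes to 2.0 kcal/mol, and the lower value belongs to the cyclopropyl member.

On paper, the cyclopropyl member's reaction forwards and the ethoxycarbonyl member's backwards add up to an exchange, whose energy is the cyclopropyl member's reaction energy less the ethoxycarbonyl member's.

As the level changes, the ethoxycarbonyl member's reaction energy shifts by -0.3 kcal/mol, the cyclopropyl member's by +0.4 kcal/mol; with its sign, the difference is -2.7 kcal/mol before and -2.0 kcal/mol after the change, 0.7 kcal/mol apart.

In this class, where 399 pairs of 336 reactions are counted, by size, reaction energies shift by 1.0 kcal/mol in the median and differences change by 0.3 kcal/mol; eight in ten differences change by no more than 0.7 kcal/mol; a lower member is named at B3LYP/def2-SVP in 312 pairs; at B3LYP-D3(BJ)/def2-SVP that member stays lower in 297, gives way in 1, and the call is too close in 14; this pair was itself counted.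

Looking ahead to the next pair of this class, carry the difference at B3LYP/def2-SVP over unchanged; eight times out of ten the difference at B3LYP-D3(BJ)/def2-SVP lies within 0.7 kcal/mol of that; of the 312 ranked pairs the ranking survives in 297; single reaction energies are shifted at least twice as much, 1.0 kcal/mol against 0.3 kcal/mol in the median; what is measured is the change of level, not the error of either level.

Carried over unchanged, this pair's difference would be off by 0.7 kcal/mol, within the 0.7 kcal/mol allowed; and the cyclopropyl member keeps the lower reaction energy from B3LYP/def2-SVP to B3LYP-D3(BJ)/def2-SVP.

How often such an estimate holds was counted on some computed cases of the class; for further cases it may hold less often.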